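On seeing `CCC[C:7](CCC)=[C:2]=O.[CH:1]#[CH:5]>>CCC[C:7]1(CCC)[C:2](=O)[CH:1]=[CH:5]1`, the forecaster thought of C2 as the electrophilic site, because its carbonyl pulls electron density away. The forecaster reasoned that C2 is open to approach and that the triple bond would engage it at the start.

The step drawn here, read from left to right, is a [2+2] cycloaddition of a ketene with an alkyne to a cyclobutenone. Partner A is `CCC[C:7](=[C:2]=O)CCC`, which bears C2 and C7, and partner B is `[CH:1]#[CH:5]`, which bears C1 and C5. C2 carries the oxygen and C7 carries the two propyl groups. Two bonds form, C7-C5 and C2-C1, so a four-membered ring closes. C7-C2 drops to a single bond and C1-C5 drops to a double bond.

How high should the barrier be? The forecaster reasoned that the alkyne is a poor nucleophile, and it thought that the ring being formed would add to the cost. The two propyl groups on C7 should donate electron density into the ketene and make C2 somewhat less electrophilic. They should also hinder closure at C7, and the forecaster concluded that the barrier would be pushed upward.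

How long should the two new bonds be at the transition state? The forecaster reasoned that the step would be concerted but strongly asynchronous. C2-C1 was expected to be well on its way by then. C7-C5 was expected to lag, held back by the propyl groups on C7.

What should the transition state look like as a whole? The forecaster judged that it would be central, because one bond would be fairly advanced while the other would be far from formed. The reaction was also expected to be moderately exothermic overall.

Now the structure itself. The calculation locates a saddle point with a single imaginary frequency of 134i cm-1. The optimised geometry there has C2-C1 measuring 1.68 Å at the transition state. On this distance, the forecast of 1.85 Å for C2-C1 is 0.17 Å longer than the calculated value. The other new bond comes with C7-C5 measuring 2.81 Å. The forecast of 2.55 Å for C7-C5 is 0.26 Å shorter than the calculated value. The finished ring has C2-C1 measuring 1.49 Å at the product end of the path and C7-C5 measuring 1.54 Å. The motion across the saddle point divides between the two contacts: C2-C1 makes up 78% of the stretching of the two forming bonds in the imaginary mode, and C7-C5 makes up 22% of the stretching of the two forming bonds in the imaginary mode.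

What does the step cost in energy? Barriers are counted from the separated molecules; unless something else is named they are given in electronic energy, in the gas phase, at PBE0-D3(BJ)/def2-TZVP//B3LYP-D3(BJ)/def2-SVP. Between the two sides of the reaction lies a reaction energy of -47.8 kcal/mol in electronic energy between the separate, relaxed molecules of the two sides at PBE0-D3(BJ)/def2-TZVP//B3LYP-D3(BJ)/def2-SVP in the gas phase. The cost of reaching the saddle point can be split between the two partners: the 32.7 kcal/mol of electronic energy to distort partner A, the 8.3 kcal/mol of electronic energy to distort partner B and the electronic interaction energy of -15.1 kcal/mol between them add up to the barrier of 25.9 kcal/mol in electronic energy above the separated molecules at B3LYP-D3(BJ)/def2-SVP in the gas phase. The electronic distortion energy of partner B at B3LYP-D3(BJ)/def2-SVP in the gas phase, 8.3 kcal/mol, is smaller than that of partner A, 32.7 kcal/mol. For the step as a whole, the calculation arrives at a 24.5 kcal/mol barrier in electronic energy above the separated molecules at PBE0-D3(BJ)/def2-TZVP//B3LYP-D3(BJ)/def2-SVP in the gas phase. The blind forecast of 33.0 kcal/mol for the barrier in electronic energy above the separated molecules at PBE0-D3(BJ)/def2-TZVP//B3LYP-D3(BJ)/def2-SVP in the gas phase lies 8.5 kcal/mol over the calculated value.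

What remains is the look of the transition state. The bond orders are of Wiberg's kind, in the IAO basis and the charges are IAO charges, at B3LYP-D3(BJ)/def2-SVP. How far have the two new bonds come at this point? The saddle point carries a bond order of 0.63 for C2-C1 at the transition state and a bond order of 0.22 for C7-C5. C2-C1 has made 61% of its change in bond order, and C7-C5 has made 23% of its change in bond order. On average the two forming bonds stand at 42% of their change in bond order. The blind forecast that the transition state would be central holds: this is a central transition state. On the same geometries the more reliable ωB97M-V/def2-TZVP gives this step a barrier of 33.6 kcal/mol and a reaction energy of -42.3 kcal/mol.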